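How high is the barrier for `CC[c:2]1[n:6][n:8][cH:10][n:1][n:5]1.CO[C:9]#[CH:11]>>CC[C@:2]12[N:6]=[N:8][C@H:10]([N:1]=[N:5]1)[CH:11]=[C:9]2OC`, and what does its transition state look like?

The forecaster thought of the six-membered ring with its four nitrogens as poor in electrons and expected the alkyne to feed electrons into it. It expected the methoxy group on C9 to make that alkyne rich in electrons and to bring the barrier down appreciably. The ethyl group on C2 was thought to work mildly against the reaction. The forecaster reasoned that C11 would carry the nucleophilic character and that C9 would be the electron-poor end of the alkyne. To the forecaster C10 was the more exposed and electrophilic carbon of the ring. It expected C11 to pair with C10. It therefore expected a short C10-C11 at the transition state and a clearly longer C2-C9. The forecaster reasoned that an activated alkyne and a strongly exothermic reaction should put the transition state early on the path. It also reasoned that the methoxy group should make up for the ethyl group in the barrier.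

Now we go to the calculation, one question at a time, starting again from the drawing. The step drawn here, read from left to right, is a Diels-Alder reaction of an azine with an alkyne. Partner A is `CC[c:2]1[n:6][n:8][cH:10][n:1][n:5]1`, which bears N1, C2, N5, N6, N8 and C10, and partner B is `[CH:11]#[C:9]OC`, which bears C9 and C11. Look at the ring of partner A first. C2 carries the ethyl group and is bonded to N5 and N6, while C10 carries a hydrogen and is bonded to N1 and N8. In partner B, C9 carries the methoxy group and C11 carries a hydrogen. Two bonds form, C2-C9 and C10-C11, and C9 and C11 become a two-carbon bridge joining C2 and C10. In the drawn product, C9-C11 drops to a double bond, N5-N1 and N6-N8 rise to double bonds, and C2-N5, C2-N6, N1-C10 and N8-C10 drop to single bonds.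

The geometry of the two new bonds is the natural place to begin. The optimised structure has C10-C11 measuring 2.14 Å at the transition state. The forecast of 2.15 Å for C10-C11 turned out 0.01 Å too long, which counts as a hit. The other new bond comes next. The same structure has C2-C9 measuring 2.28 Å. The forecast of 2.65 Å for C2-C9 turned out 0.37 Å too long. For scale, the path ends with C10-C11 measuring 1.49 Å at the product end of the path and C2-C9 measuring 1.50 Å.

Now the energy of reaching that structure. The setting, unless another is named: enthalpy, B3LYP-D3(BJ)/def2-TZVP//B3LYP-D3(BJ)/def2-SVP, the gas phase, with a barrier measured from the separated molecules. Each partner has to change shape, and that comes at a price. For the ring, the calculation asks 16.4 kcal/mol of electronic energy to distort partner A into its transition-state shape at B3LYP-D3(BJ)/def2-SVP in the gas phase. The alkyne's share of the bill is 11.6 kcal/mol of electronic energy to distort partner B into its transition-state shape at B3LYP-D3(BJ)/def2-SVP in the gas phase. Against these stands an electronic interaction energy of -15.2 kcal/mol between the two distorted partners at the transition state at B3LYP-D3(BJ)/def2-SVP in the gas phase. The climb in electronic energy comes out as a 12.9 kcal/mol barrier above the separated molecules, in electronic energy at B3LYP-D3(BJ)/def2-SVP in the gas phase. The enthalpy figure is a 16.8 kcal/mol barrier above the separated molecules, in enthalpy at B3LYP-D3(BJ)/def2-TZVP//B3LYP-D3(BJ)/def2-SVP in the gas phase. The blind forecast of 17.0 kcal/mol for the barrier in enthalpy above the separated molecules at B3LYP-D3(BJ)/def2-TZVP//B3LYP-D3(BJ)/def2-SVP in the gas phase turned out 0.2 kcal/mol too high, which counts as a hit. The overall balance of the step is a -40.5 kcal/mol reaction energy between the separate, relaxed molecules of the two sides, in enthalpy at B3LYP-D3(BJ)/def2-TZVP//B3LYP-D3(BJ)/def2-SVP in the gas phase.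

Next, the electrons. On the frontier orbitals, the gap from the HOMO of partner A to the LUMO of partner B at B3LYP-D3(BJ)/def2-SVP, 7.8 eV, is larger than the gap from the HOMO of partner B to the LUMO of partner A at B3LYP-D3(BJ)/def2-SVP, 3.6 eV. By bond order is meant the Wiberg bond order in the IAO basis, by charge the IAO charge, at B3LYP-D3(BJ)/def2-SVP. With those terms fixed, we can ask how much charge has moved between the partners. Partner B has given up 0.07 e of charge at the transition state, and partner A has taken up 0.07 e of charge at the transition state.

The last question is the look of the transition state, and the bonds themselves tell it. The two new links show a bond order of 0.33 for C10-C11 at the transition state and a bond order of 0.26 for C2-C9. The alkyne's bond shows a bond order of 2.37 for C9-C11. Inside the ring, the calculation gives a bond order of 1.58 for N5-N1 and a bond order of 1.58 for N6-N8. Two of the carbon-nitrogen bonds in the ring show a bond order of 1.25 for C2-N5 and a bond order of 1.26 for N1-C10. Along the path the bonds change in one stage. Measured against the product, C10-C11 has covered 32% of the way to its product bond order at the transition state, and C2-C9 has covered 26% of the way to its product bond order. The two forming bonds have made 29% of their change in bond order on average. The blind forecast that the transition state would be early holds: this is an early transition state.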